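Right, one starting structure, two ways out. The molecule is `CC(C)(C)O/[CH:8]=[CH:1]/[O:3][CH2:5]/[CH:9]=[CH:6]/C`. I walk along its chain. C8 carries the tert-butoxy group and is double-bonded to C1. C1 is joined to O3, O3 to the methylene carbon C5, and C5 to C9. C9 is double-bonded to C6, which carries the methyl group. That makes six atoms in a row, from C8 to C6. The two ends of that row can meet.

I write the change down once, and it serves both paths. The bond C8-C6 forms. The bond O3-C5 breaks. C1-O3 rises to a double bond. C5-C9 rises to a double bond. C8-C1 drops to a single bond. C9-C6 drops to a single bond. That is one new carbon-carbon bond, one lost carbon-oxygen bond, and an aldehyde group at the C1 end.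

The list of bonds does not tell the paths apart, then. Their names do: one is the boat path, the other the chair path. I write the boat path as `CC(C)(C)O/[CH:8]=[CH:1]/[O:3][CH2:5]/[CH:9]=[CH:6]/C>>CC(C)(C)O[C@H:8]([C@H:6](C)[CH:9]=[CH2:5])[CH:1]=[O:3]`. I write the chair path as `CC(C)(C)O/[CH:8]=[CH:1]/[O:3][CH2:5]/[CH:9]=[CH:6]/C>>CC(C)(C)O[C@@H:8]([C@H:6](C)[CH:9]=[CH2:5])[CH:1]=[O:3]`. The boat path ends in `[CH2:5]=[CH:9][C@@H:6](C)[C@H:8]([CH:1]=[O:3])OC(C)(C)C` and the chair path in `[CH2:5]=[CH:9][C@@H:6](C)[C@@H:8]([CH:1]=[O:3])OC(C)(C)C`. I compare the two strings. C6 is drawn with the same configuration in both. C8 is drawn with the opposite one.

Open questions, then. How high does each transition state stand? At each one, which has come further, the forming C8-C6 or the breaking O3-C5? How evenly do the two bonds move on each path? Do the two products differ in energy?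

Two conventions before I go on. By bond order is meant the Wiberg bond order in the IAO basis, by charge the IAO charge, at B3LYP-D3(BJ)/def2-SVP. Unless something else is named, an energy here is an electronic energy at ωB97M-V/def2-TZVP on geometries from B3LYP-D3(BJ)/def2-SVP in the gas phase, and a barrier is counted from the reactant at its lowest located minimum.

I take the boat path now. The reacting atoms C8, C1, O3, C5, C9 and C6 form a ring of six atoms at the transition state, and its shape is a boat. I look at the two bonds that are made and broken outright. C8-C6 is the one that forms, O3-C5 the one that breaks. Which has travelled further? In the calculation, at the boat transition state, C8-C6 is less advanced than O3-C5.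

Now the chair path. Its reacting atoms form a ring of six atoms too, and the shape at its transition state is a chair. I put the same question to the same pair of bonds. Here, at the chair transition state, C8-C6 is less advanced than O3-C5. Where along the path do these saddle points lie? The transition state is central in both paths.

Now the heights of the two saddle points. I set the chair path beside the boat path. Going from the chair path to the boat path raises the barrier in electronic energy above the reactant at its lowest located minimum at ωB97M-V/def2-TZVP//B3LYP-D3(BJ)/def2-SVP in the gas phase by 4.8 kcal/mol, from 27.9 kcal/mol to 32.7 kcal/mol. With both barriers standing, I state the result: the chair path is favoured over the boat path, of the paths computed.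

What separates the two paths? I start at the product end of each. The reaction energy in electronic energy between the separate, relaxed molecules of the two sides at ωB97M-V/def2-TZVP//B3LYP-D3(BJ)/def2-SVP in the gas phase on the chair path, -18.0 kcal/mol, and that on the boat path, -17.9 kcal/mol, are about the same.

Next, the transition states themselves. How evenly do the bonds move on each path? The synchronicity at the boat transition state, 0.52, is smaller than that at the chair transition state, 0.64. I also ask about bond progress and about the charges on the four atoms at the ends of the forming and breaking bonds. The two paths are about the same in the mean share of their change in bond order that the two forming and breaking bonds have made, the charge on C8, the charge on O3, the charge on C5 and the charge on C6, all at the transition state.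

One check remains, at the level used for the geometries. How do the two barriers read there? The barrier in electronic energy above the reactant at its lowest located minimum at B3LYP-D3(BJ)/def2-SVP in the gas phase on the chair path, 21.7 kcal/mol, is lower than that on the boat path, 24.3 kcal/mol.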